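Which bonds have to be made and broken in `CC(C)C/[CH:6]=[CH:3]/[CH2:9][N:2]=[N+:7]=[N-:4]>>CC(C)C[C@@H:6]([CH:3]=[CH2:9])[N:4]=[N+:7]=[N-:2]`?

The step drawn here, read from left to right, is a [3,3]-sigmatropic shift of an allylic azide (Winstein rearrangement).

N4-C6 is the new bond, and N2-C9 is the bond that is lost. Let us read both sides with those two bonds in view. On the left stands an open-chain allylic azide. Its chain of three nitrogens runs N2, N7, N4, and N2 is the nitrogen joined to carbon, at the methylene carbon C9. N4 stands at the free end of the chain and carries the formal negative charge. C9 is joined to C3, and C3 is joined by a double bond, drawn trans, to C6. C6 carries one hydrogen and an isobutyl group. On the right stands an isomer, again an allylic azide, with its chain of three nitrogens turned round: N4 is now the nitrogen joined to carbon, and N2 is the free end with the formal negative charge. C6 now carries four different groups: the hydrogen, the isobutyl group, the azide and a vinyl group, and the drawing gives it one configuration. The vinyl group is built from C3 and C9: C9-C3 rises to a double bond, C3-C6 drops to a single bond, and C9 is now a methylene end.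

By reaction energy is meant the difference between the reactant and the product, each at its lowest located minimum; all energies are electronic energies in the gas phase; the two levels differ in how the energy is computed, not in the structures: the geometries are those of B3LYP-D3(BJ)/def2-SVP.

From B3LYP-D3(BJ)/def2-SVP to ωB97M-V/def2-TZVP this step's reaction energy goes from 1.1 kcal/mol to 0.9 kcal/mol, a shift of -0.2 kcal/mol.

Over 108 counted steps of this class, the shift has a median of -1.6 kcal/mol, eight of ten from -2.5 kcal/mol to -0.5 kcal/mol; this step, one of those counted, lies over that span.

For a further step of this class, the class's rule gives that step's reaction energy at ωB97M-V/def2-TZVP as the one at B3LYP-D3(BJ)/def2-SVP less 1.6 kcal/mol, give or take 1.1 kcal/mol, as far as that span reaches from the median; the margin tells how well the one level can stand in for the other in this class, not how accurate either is.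

Applied to this step, the rule turns 1.1 kcal/mol into -0.5 kcal/mol (less 1.6 kcal/mol), against 0.9 kcal/mol at ωB97M-V/def2-TZVP, a gap of 1.4 kcal/mol, outside the margin.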